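The question is which bonds change in `CC[N+:1](=[CH2:6])[O-:9].C/[N:8]=[CH:2]/CC(F)F>>CC[N:1]1[CH2:6][N:8](C)[C@@H:2](CC(F)F)[O:9]1`, and what barrier the calculation gives for that step and what it says for a further step of its class.

In the nitrone, N1 carries an ethyl group, a double bond to the methylene carbon C6 and a single bond to O9; N1 bears a formal positive charge and O9 a formal negative one. In the imine, N8 carries a methyl group and a double bond to C2, and C2 carries one hydrogen and a methylene group that ends in a difluoromethyl group.

As drawn, from left to right, this step is a 1,3-dipolar cycloaddition of a nitrone to an imine.

Two bonds form: C6-N8 forms between the methylene carbon of the nitrone and the imine nitrogen, and O9-C2 forms between the nitrone oxygen and the imine carbon. C6-N1 drops to a single bond, and N8-C2 drops to a single bond. The product is a saturated ring of five atoms, in the sequence N1, C6, N8, C2, O9, with no formal charge, and C2 is a stereocentre in it. At the saddle point the reacting atoms form a ring of five atoms, and the arrangement is endo: the methyl group on N8 points to the side of N1.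

No structure was relaxed in a solvent model: each such model acts on the gas-phase geometries as they are; a barrier is counted from the separated molecules; barriers are told in electronic energy, at B3LYP-D3(BJ)/def2-SVP. For this step the calculation gives a barrier of 2.8 kcal/mol in the gas phase and of 6.2 kcal/mol in a conductor-like polarizable continuum model of acetonitrile; the shift with the change of medium is +3.4 kcal/mol. Looking at all 63 counted steps of this class, eight of ten shifts lie from +2.4 kcal/mol to +4.8 kcal/mol, around a median of +3.7 kcal/mol; this step, itself counted, lies within that span. Turning to a further step of this class, the estimate of the barrier in the conductor-like model of acetonitrile is the value in the gas phase plus 3.7 kcal/mol; the margin on that is 1.3 kcal/mol, the span's greatest distance from the median; what the margin covers is the shift's spread among the counted steps, not a model's error. Taking this step as the case, 2.8 kcal/mol plus 3.7 kcal/mol is 6.5 kcal/mol; the calculation in the conductor-like model of acetonitrile gives 6.2 kcal/mol, so that 0.3 kcal/mol lies between the two, inside the margin; the barrier in the gas phase, left as it is, lies 3.4 kcal/mol from the value computed in the conductor-like model of acetonitrile.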